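Two bonds have to be broken in `O=C[C@H]1[C@H](c2ccccc2)[C@@H:6]2[CH:1]=[CH:5][C@H:4]1[C:7](=O)[O:2]2>>O=[C:7]=[O:2].O=C[C@H]1[C@H](c2ccccc2)[CH:6]=[CH:1][CH:5]=[CH:4]1`, C4-C7 and C6-O2, and the new double bonds lie between atoms already bonded in the reactant. As drawn, from left to right, this step is a retro-Diels-Alder loss of carbon dioxide from the bicyclic adduct of a 2-pyrone and an alkene. The reactant `O=C[C@H]1[C@H](c2ccccc2)[C@@H:6]2[CH:1]=[CH:5][C@H:4]1[C:7](=O)[O:2]2` is a bridged bicycle whose bridgeheads are C4 and C6, each carrying one hydrogen, and three bridges of two atoms each join them. One bridge is the alkene unit, with C1 on C6 and C5 on C4, and C5-C1 is its double bond. The second is the lactone unit: C7, a carbonyl carbon, stands on C4, and O2, the ring oxygen, links C7 to C6. The third bridge consists of two saturated ring carbons: the one bonded to C6 bears the phenyl group, and the one bonded to C4 bears the formyl group. Any two bridges close a six-membered ring with the bridgeheads. Of the two bonds to be broken, C4-C7 is a carbon-carbon bond and C6-O2 a carbon-oxygen bond. C7 departs with its carbonyl oxygen and O2 as `O=[C:7]=[O:2]`, and O2-C7 rises to a double bond. What remains is the monocyclic diene `O=C[C@@H]1[CH:4]=[CH:5][CH:1]=[CH:6][C@H]1c1ccccc1`: C4-C5 and C1-C6 each rise to a double bond, C5-C1 drops to a single bond, and C4 and C6 are now alkene carbons bearing one hydrogen each. Barriers from the reactant at its lowest located minimum, in electronic energy, in the gas phase, on geometries optimised at B3LYP-D3(BJ)/def2-SVP. This step's barrier reads 30.5 kcal/mol at B3LYP-D3(BJ)/def2-SVP and 28.2 kcal/mol at B3LYP-D3(BJ)/def2-TZVP, a move by -2.3 kcal/mol. Of its class 244 steps are computed alike: for them that move has a median of -2.4 kcal/mol, and eight of ten lie between -3.0 kcal/mol and -1.9 kcal/mol: this step lies inside that span. For a next step computed alike expect the barrier at B3LYP-D3(BJ)/def2-TZVP within 0.6 kcal/mol of its barrier at B3LYP-D3(BJ)/def2-SVP plus the class's median: it held in eight of ten or more of these steps. With nothing added this step's barriers at B3LYP-D3(BJ)/def2-SVP and at B3LYP-D3(BJ)/def2-TZVP lie 2.3 kcal/mol apart; once the median is added the distance is 0.1 kcal/mol (the sum: 28.1 kcal/mol): within the allowance. The 244 steps counted include this step. With the geometries unchanged, a better level, ωB97M-V/def2-TZVP, gives this step a barrier of 37.6 kcal/mol.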